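`CC(C)(C)[CH:3]=[C:8]=O.CC(C)=[C:5]=[O:2]`

Two ketenes meet. In one, C3 bears a tert-butyl group and one hydrogen and is doubly bonded to C8, which carries the ketene oxygen. In the other, C5 is doubly bonded to O2 and to a carbon that holds two methyl groups. With its labels, the step is `CC(C)(C)[CH:3]=[C:8]=O.CC(C)=[C:5]=[O:2]>>CC(C)=[C:5]1[C@@H:3](C(C)(C)C)[C:8](=O)[O:2]1`.

The step drawn here, read from left to right, is a [2+2] cycloaddition of two ketenes to a 4-alkylidene beta-lactone (the diketene type).

Which bonds change? C3-C5 and C8-O2 are the new bonds. C3-C8 drops to a single bond, and C5-O2 drops to a single bond. The drawn product holds a ring of four atoms.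

How high should the climb be? From the structures one would expect C3 to attack C5 as the nucleophilic end of its ketene. The forecaster reasoned that the tert-butyl group on C3 would hamper that attack. The forecaster judged that the two methyl groups should mildly slow it as well. It concluded that the barrier should stand somewhat above that of the parent ketene dimerization.

And how much should the step release? The forecaster reasoned that trading two pi bonds for two sigma bonds should pay strongly. It judged that the four-membered lactone ring and the tert-butyl group among its neighbours would take back part of that gain. It expected the step to run clearly downhill without being dramatically exothermic.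

What does the calculation say about the climb? Unless something else is named, an energy here is an electronic energy at ωB97M-V/def2-TZVP on geometries from B3LYP-D3(BJ)/def2-SVP in the gas phase, and a barrier is counted from the separated molecules. The calculation finds a 24.0 kcal/mol barrier in electronic energy above the separated molecules at ωB97M-V/def2-TZVP//B3LYP-D3(BJ)/def2-SVP in the gas phase. The blind forecast of 27.0 kcal/mol for the barrier in electronic energy above the separated molecules at ωB97M-V/def2-TZVP//B3LYP-D3(BJ)/def2-SVP in the gas phase was 3.0 kcal/mol too high.

What becomes of that barrier in other kinds of energy? Zero-point energy brings a 25.1 kcal/mol barrier in electronic energy with zero-point energy above the separated molecules at ωB97M-V/def2-TZVP//B3LYP-D3(BJ)/def2-SVP in the gas phase. Enthalpy offers a 24.6 kcal/mol barrier in enthalpy above the separated molecules at ωB97M-V/def2-TZVP//B3LYP-D3(BJ)/def2-SVP in the gas phase. The next kind comes in as a 37.8 kcal/mol barrier in free energy (harmonic, 1 atm) above the separated molecules at ωB97M-V/def2-TZVP//B3LYP-D3(BJ)/def2-SVP in the gas phase.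

The treatment of low modes after Grimme places each vibration's entropy between that of a harmonic oscillator and that of a free rotor, closer to the rotor the softer the vibration, while zero-point energy and enthalpy stay harmonic. That treatment brings a 38.3 kcal/mol barrier in free energy (low modes after Grimme, 1 atm) above the separated molecules at ωB97M-V/def2-TZVP//B3LYP-D3(BJ)/def2-SVP in the gas phase.

The change of standard state brings a 35.9 kcal/mol barrier in free energy (harmonic, 1 M) above the separated molecules at ωB97M-V/def2-TZVP//B3LYP-D3(BJ)/def2-SVP in the gas phase. Its partner with the Grimme treatment is a 36.4 kcal/mol barrier in free energy (low modes after Grimme, 1 M) above the separated molecules at ωB97M-V/def2-TZVP//B3LYP-D3(BJ)/def2-SVP in the gas phase.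

What do other levels make of the same geometries? The barrier in electronic energy above the separated molecules in the gas phase, always with the saddle point and the minima on both sides as optimised at B3LYP-D3(BJ)/def2-SVP, comes to 22.1 kcal/mol at B3LYP-D3(BJ)/def2-SVP, 19.7 kcal/mol at B3LYP-D3(BJ)/6-31G(d), 24.4 kcal/mol at B3LYP-D3(BJ)/def2-TZVP and 24.0 kcal/mol at ωB97M-V/def2-TZVP. The smaller basis offers one comparison: set against B3LYP-D3(BJ)/def2-SVP, B3LYP-D3(BJ)/6-31G(d)//B3LYP-D3(BJ)/def2-SVP lowers the barrier, counted from the separated molecules, by 2.3 kcal/mol, both in electronic energy in the gas phase. The triple-zeta basis offers another: set against B3LYP-D3(BJ)/def2-SVP, B3LYP-D3(BJ)/def2-TZVP//B3LYP-D3(BJ)/def2-SVP raises the barrier, counted from the separated molecules, by 2.3 kcal/mol, both in electronic energy in the gas phase.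

Does a continuum solvent touch the barrier? One solvent comes first, in two models. Going from the gas phase to a conductor-like polarizable continuum model of toluene at B3LYP-D3(BJ)/def2-SVP, in electronic energy, moves the barrier, counted from the separated molecules, by 0.2 kcal/mol, which counts as about the same. In the second model, going from the gas phase to the SMD (solvation model based on density) continuum model of toluene at B3LYP-D3(BJ)/def2-SVP, in electronic energy, moves the barrier, counted from the separated molecules, by 0.4 kcal/mol, which counts as about the same. The other solvent comes next. Going from the gas phase to a conductor-like polarizable continuum model of acetonitrile at B3LYP-D3(BJ)/def2-SVP, in electronic energy, moves the barrier, counted from the separated molecules, by 0.5 kcal/mol, which counts as about the same. Its second model completes the set: going from the gas phase to the SMD (solvation model based on density) continuum model of acetonitrile at B3LYP-D3(BJ)/def2-SVP, in electronic energy, moves the barrier, counted from the separated molecules, by 0.6 kcal/mol, which counts as about the same.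

Where does the step lead? It closes with a reaction energy in electronic energy between the minima at the two ends of the path at B3LYP-D3(BJ)/def2-SVP in the gas phase that comes to -28.5 kcal/mol. It also carries a reaction energy in electronic energy between the minima at the two ends of the path at ωB97M-V/def2-TZVP//B3LYP-D3(BJ)/def2-SVP in the gas phase that comes to -30.8 kcal/mol. The calculation adds a reaction energy in electronic energy between the separate, relaxed molecules of the two sides at ωB97M-V/def2-TZVP//B3LYP-D3(BJ)/def2-SVP in the gas phase that comes to -35.2 kcal/mol. The blind forecast of -18.0 kcal/mol for the reaction energy in electronic energy between the separate, relaxed molecules of the two sides at ωB97M-V/def2-TZVP//B3LYP-D3(BJ)/def2-SVP in the gas phase was 17.2 kcal/mol too high.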